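The forecaster thought first of a high-lying, electron-rich molecule meeting an electron-poor one. The step as drawn is `C=C/[CH:3]=[N+:1](/C)[CH2-:4].NC(=O)[CH:8]=[CH2:2]>>C=C[C@H:3]1[N:1](C)[CH2:4][C@@H:8](C(N)=O)[CH2:2]1`. As drawn, from left to right, this step is a 1,3-dipolar cycloaddition of an azomethine ylide to an alkene. Partner A is `C=C/[CH:3]=[N+:1](\[CH2-:4])C`, which bears N1, C3 and C4, and partner B is `[CH2:2]=[CH:8]C(N)=O`, which bears C2 and C8.

In the drawing, C3 carries the vinyl group, N1 carries a methyl, C8 carries the amide group, and C2 is a terminal methylene. Two new bonds form, C3-C2 and C4-C8, and C2-C8 drops to a single bond, as does N1-C3. The product is a five-membered ring with one nitrogen in it.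

How high should the barrier be? The forecaster reasoned that the vinyl group on C3 would stabilise the ylide only mildly, so it expected a low barrier that would still count for something.

Which contact should be the shorter at the transition state? The forecaster reasoned that the amide group would pull density from C8 and leave C2 as the more electrophilic end of partner B. It expected the C3-C2 contact to be short. The C4-C8 contact should be noticeably longer because the forming bond would have to reach a carbon already bearing the amide group.

What should the transition state look like? The forecaster reasoned that two new sigma bonds with none broken would make the step strongly exothermic. It concluded that the transition state should be early, with both contacts still distant from their final lengths.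

Now the calculation, and first the energies. Unless something else is named, an energy here is an electronic energy at ωB97X-D/def2-TZVP on geometries from B3LYP-D3(BJ)/def2-SVP in the gas phase, and a barrier is counted from the complex of the two partners. The path computed for this step runs through the exo saddle point. The path as a whole carries a -54.5 kcal/mol reaction energy in electronic energy between the minima at the two ends of the path at ωB97X-D/def2-TZVP//B3LYP-D3(BJ)/def2-SVP in the gas phase. The climb itself comes to a barrier of 4.7 kcal/mol in electronic energy above the complex of the two partners at ωB97X-D/def2-TZVP//B3LYP-D3(BJ)/def2-SVP in the gas phase. The blind forecast of 9.0 kcal/mol for the barrier in electronic energy above the complex of the two partners at ωB97X-D/def2-TZVP//B3LYP-D3(BJ)/def2-SVP in the gas phase was 4.3 kcal/mol too high.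

What does it cost to bend each partner into the shape of the saddle point? The electronic distortion energy of partner B at B3LYP-D3(BJ)/def2-SVP in the gas phase, 6.2 kcal/mol, is smaller than that of partner A, 8.2 kcal/mol. Against that cost stands an electronic interaction energy of -21.1 kcal/mol between the two distorted partners at the transition state at B3LYP-D3(BJ)/def2-SVP in the gas phase.

Next come the frontier orbitals of the two partners. The gap from the HOMO of partner B to the LUMO of partner A at B3LYP-D3(BJ)/def2-SVP, 6.0 eV, is larger than the gap from the HOMO of partner A to the LUMO of partner B at B3LYP-D3(BJ)/def2-SVP, 3.1 eV. Charges are IAO charges and bond orders are Wiberg bond orders in the IAO basis, at B3LYP-D3(BJ)/def2-SVP. In the calculation, partner A has given up 0.19 e of charge at the transition state, and partner B has taken up 0.19 e of charge at the transition state.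

How long are the two contacts? The optimised saddle point, with a single imaginary frequency of 301i cm-1, has a C3-C2 distance of 2.36 Å at the transition state. The forecast of 2.15 Å for C3-C2 was 0.21 Å too short. The other contact has a C4-C8 distance of 2.46 Å. The forecast of 2.45 Å for C4-C8 was 0.01 Å too short, which counts as a hit. The finished ring has a C3-C2 distance of 1.56 Å at the product end of the path and a C4-C8 distance of 1.56 Å.

How far has the bonding come at that point? The two new bonds appear as C3-C2 with a bond order of 0.29 at the transition state and C4-C8 with a bond order of 0.25. The bonds of the two partners appear as C2-C8 with a bond order of 1.59 and N1-C4 with a bond order of 1.37. In the motion across the saddle, C3-C2 makes up 55% of the stretching of the two forming bonds in the imaginary mode, and C4-C8 makes up 45% of the stretching of the two forming bonds in the imaginary mode. Along the path the bonds change in one stage. The two forming bonds have made 24% of their change in bond order on average at the transition state. C3-C2 and C4-C8 are about equally far along at the transition state. The blind forecast that the transition state would be early holds: the transition state is early.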